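Which bonds have to be made and broken when `C[C:3](C)=[CH:8]/[CH:5]=[CH:2]\N>>C[C:3]1(C)[CH:8]=[CH:5][C@@H:2]1N` runs from left to right?

A carbon-carbon bond forms, a carbon-carbon single bond becomes a double bond and two carbon-carbon double bonds become single bonds: this pattern the step shares with the other members of its class, steps that start from one molecule, all from a public data set, all recomputed at one level. In the steps of one class the same bonds change and the same ones share an atom; the members have at most 10 non-hydrogen atoms.

Here the bond to be made is C3-C2, and it joins the two ends of the four-carbon diene unit. No carbon chain is cut in two: what gets broken is the second bond of each double bond. C3-C8 drops to a single bond, C2-C5 drops to a single bond, and C8-C5, the single bond between them, rises to a double bond. The reactant is an open-chain conjugated diene. C3, at one end of the unit, carries two methyl groups and no hydrogen; C2, at the other end, carries an amino group and one hydrogen; C8 and C5 each carry one hydrogen. As drawn, the amino group and C8 stand cis across the C2-C5 double bond. At the saddle point the reacting atoms C3, C8, C5 and C2 form a ring of four atoms. The product is a cyclobutene with its double bond at C8-C5. In it C3 is a ring carbon bearing the two methyl groups, and C2 is a stereocentre bearing the amino group and a hydrogen.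

In this class one molecule passes through the saddle point; its barriers here are measured from the minimum at the reactant end of the path, at B3LYP-D3(BJ)/def2-SVP, gas phase, on that level's own geometries and harmonic frequencies. At absolute zero the vibrations still hold energy, the zero-point energy; its change up to the saddle point corrects the electronic barrier. This step has an electronic barrier of 57.4 kcal/mol; with zero-point energy it stands at 55.7 kcal/mol: a correction of -1.7 kcal/mol. Four in five of 344 counted steps of the class show a correction from -1.8 kcal/mol to -0.8 kcal/mol, median -1.3 kcal/mol; this step's correction lies inside that range. The rule to carry over: electronic barrier less 1.3 kcal/mol gives the barrier with zero-point energy, within 0.5 kcal/mol for at least four in five counted steps. 57.4 kcal/mol less 1.3 kcal/mol leaves 56.1 kcal/mol; computed: 55.7 kcal/mol; the gap, 0.4 kcal/mol, lies inside the margin.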